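How high is the barrier of this step, when I keep seeing several different numbers for one and the same saddle point?

Let us start with the drawing: `C[C:1]1=[CH:6][CH:4]=[C:8](c2ccco2)[CH2:7][CH2:3]1.Cl[C:9]#[CH:13]>>C[c:1]1[cH:6][cH:4][c:8](-c2ccco2)[cH:7][cH:3]1.Cl[CH:9]=[CH2:13]`. On the left, C3 and C7 are neighbouring ring carbons, and each carries two hydrogens. C3 sits next to C1, which bears the methyl group. C7 sits next to C8, which bears the furan ring. In the partner, a triple bond joins C9, which bears the chlorine, to C13, which bears a hydrogen. Across the arrow, H7-C7 and C3-H3 break, and the new bonds are H7-C13 and H3-C9. H3 ends on the carbon that bears the chlorine, and H7 ends on C13.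

The step drawn here, read from left to right, is a transfer of two hydrogens from a cyclohexadiene to an alkyne, drawn as one step.

Two questions are open. In which kind of energy is the height of the saddle point given, and from which starting point is it counted? Our convention comes before any number: the level is ωB97M-V/def2-TZVP//B3LYP-D3(BJ)/def2-SVP in the gas phase, the energies are given in electronic energy and a barrier is counted from the separated molecules, unless something else is named. The calculation gives the step a barrier of 33.3 kcal/mol above the separated molecules, in electronic energy at ωB97M-V/def2-TZVP//B3LYP-D3(BJ)/def2-SVP in the gas phase.

Now we go from one kind of energy to the next. With zero-point energy included, the step has a barrier of 30.3 kcal/mol above the separated molecules, in electronic energy with zero-point energy at ωB97M-V/def2-TZVP//B3LYP-D3(BJ)/def2-SVP in the gas phase. Turning to enthalpy, we arrive at a barrier of 29.8 kcal/mol above the separated molecules, in enthalpy at ωB97M-V/def2-TZVP//B3LYP-D3(BJ)/def2-SVP in the gas phase. Free energy comes next, and there the step has a barrier of 40.8 kcal/mol above the separated molecules, in free energy (harmonic, 1 atm) at ωB97M-V/def2-TZVP//B3LYP-D3(BJ)/def2-SVP in the gas phase.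

The treatment of low modes after Grimme gives each vibration an entropy between that of a harmonic oscillator and that of a free rotor, the closer to the rotor the softer the vibration, and it leaves zero-point energy and enthalpy harmonic. With that treatment, the step has a barrier of 41.7 kcal/mol above the separated molecules, in free energy (low modes after Grimme, 1 atm) at ωB97M-V/def2-TZVP//B3LYP-D3(BJ)/def2-SVP in the gas phase.

The standard state remains. Changing it gives a barrier of 38.9 kcal/mol above the separated molecules, in free energy (harmonic, 1 M) at ωB97M-V/def2-TZVP//B3LYP-D3(BJ)/def2-SVP in the gas phase, and with the low modes after Grimme it gives a barrier of 39.8 kcal/mol above the separated molecules, in free energy (low modes after Grimme, 1 M) at ωB97M-V/def2-TZVP//B3LYP-D3(BJ)/def2-SVP in the gas phase.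

So far, every count began at the separated molecules. The two partners can also meet in a complex, and that minimum offers a second zero. How high is the saddle point above it? The step has a barrier of 36.2 kcal/mol above the complex of the two partners, in electronic energy at ωB97M-V/def2-TZVP//B3LYP-D3(BJ)/def2-SVP in the gas phase. Its counterpart in free energy is a barrier of 34.0 kcal/mol above the complex of the two partners, in free energy (low modes after Grimme, 1 M) at ωB97M-V/def2-TZVP//B3LYP-D3(BJ)/def2-SVP in the gas phase.

Now take the level used for the geometries. Counted from the complex of the two partners the barrier in electronic energy at B3LYP-D3(BJ)/def2-SVP in the gas phase is 4.6 kcal/mol higher than counted from the separated molecules. Keep basis-set superposition in mind: with a double-zeta basis, partners that sit close use each other's basis functions, so the complex and the saddle point both come out a few kcal/mol too low relative to the separated molecules.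

The step shows a -58.5 kcal/mol reaction energy between the minima at the two ends of the path, in electronic energy at B3LYP-D3(BJ)/def2-SVP in the gas phase. The path ends with a -55.4 kcal/mol reaction energy between the minima at the two ends of the path, in electronic energy at ωB97M-V/def2-TZVP//B3LYP-D3(BJ)/def2-SVP in the gas phase.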